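In the step `N#C[C:3]1=[C:8](C#N)[C@H:4]2[CH:10]=[CH:5][C@@H:6]1[CH2:2][CH2:9]2>>N#C[c:3]1[c:8](C#N)[cH:4][cH:10][cH:5][cH:6]1.[CH2:2]=[CH2:9]`, the reacting atoms C4 and C6 each carry one hydrogen, and each is bonded to a methylene carbon, C9 and C2 respectively. Next to them stand C8 and C3, which bear the two cyano groups and are joined by a double bond, and C10 and C5, which carry one hydrogen each and are also joined by a double bond. The step drawn here, read from left to right, is a retro-Diels-Alder loss of an alkene from a bicyclooctadiene to an arene. C4 and C6 are the bridgeheads of the reactant, linked by three bridges of two carbons each. The product side holds two separate molecules: `N#C[c:3]1[cH:6][cH:5][cH:10][cH:4][c:8]1C#N`, a benzene ring with cyano groups on the neighbouring carbons C3 and C8, and ethene, `[CH2:2]=[CH2:9]`. C4-C9 and C6-C2 break. No new bond joins two atoms that were apart in the reactant. C2-C9 rises to a double bond, and C4-C8, C4-C10, C3-C6 and C6-C5 gain double-bond character. C8-C3 and C5-C10, drawn double in the reactant, are ring bonds of the arene. C4 and C6 then have two carbon neighbours each, both in the ring. The two levels differ in how the energy is computed, not in the structures: the geometries are those of B3LYP-D3(BJ)/def2-SVP; the comparison is of electronic energies in the gas phase; reaction energies are differences between the separate, relaxed molecules of the two sides. This step's reaction energy is 2.4 kcal/mol at M06-2X/def2-TZVP and 5.2 kcal/mol at ωB97M-V/def2-TZVP: a shift of +2.8 kcal/mol. Over 149 counted steps of this class, shifts run from +2.9 kcal/mol to +3.8 kcal/mol in eight cases of ten, with a median of +3.3 kcal/mol; this step is among those counted and lies under that span. For a further step in this class, add 3.3 kcal/mol to the value at M06-2X/def2-TZVP, and the result estimates that step's reaction energy at ωB97M-V/def2-TZVP, give or take 0.5 kcal/mol, that span's farthest reach from its median; the margin tells how well the one level can stand in for the other in this class, not how accurate either is. Worked on this step, 2.4 kcal/mol plus 3.3 kcal/mol makes 5.7 kcal/mol; the calculation at ωB97M-V/def2-TZVP has 5.2 kcal/mol, 0.5 kcal/mol away, inside the margin; a step beyond the span's end nearer the median can still lie inside the margin, which is the span's longer side.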